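How high is the barrier when a ruthenium hydride meets this ketone? We put the step on the board, a cyclohexanone fused to a thiophene facing a ruthenium complex: `CCOC(=O)c1sc(S[C@@H](C)CC)c2c1CC(C)(C)C[C:4]2=[O:1].[RuH:5]<-1<-2<-3<-4<-56(<-[cH]7[cH]1[cH]2[cH]3[cH]5[cH]47)<-[NH:3](C)CC[O]6>>CCOC(=O)c1sc(S[C@@H](C)CC)c2c1CC(C)(C)C[C@H:4]2[OH:1].[Ru:5]<-1<-2<-3<-4<-56(<-[cH]7[cH]1[cH]2[cH]5[cH]4[cH]73)[O]CC[N:3]6C`

The step is the reduction of a carbonyl group by a ruthenium hydride and the amine bound beside it. We read C4-O1 as the carbonyl group of the cyclohexanone ring, whose far side carries a gem-dimethyl carbon, while the thiophene bears an ethyl ester and a sec-butyl sulfide. Behind both geometries and energies stands OrbMol v2, a neural network potential. Now we turn to the metal side, where Ru5 carries H5, and N3 carries H3 and a methyl group. An ethylene bridge ties N3 to an oxygen that also sits on Ru5, making a five-membered chelate ring. In the starting complex Ru5 bears benzene and an amino alkoxide. Ru5-N3 presents H5 and H3 on neighbouring atoms, and C4-O1 offers a pair of atoms to receive them. As the drawing has it, C4-H5 and O1-H3 form while Ru5-H5 and N3-H3 break. The drawn end holds a secondary alcohol at C4, a new stereocentre, beside a ruthenium amido complex.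

Which way round does the ketone sit against the metal? The aromatic ring on C4 points away from the ring ligand of Ru5, and the opposite arrangement was not computed. Do the partners drift apart along the way? The two drawn molecules lie together as one complex at the start and at the end. Does the path pause partway? The path runs through to the alcohol, and it is less sure that no ion pair, with the hydride alone moved, lies on the way behind a saddle point of its own.

We now turn to the geometry. No bond lengths are given for the start and the end, as too few were checked. How far along is the transfer at the top? At the transition state the hydride lies nearer to carbon than to the metal but still bridges both, and the proton is on the move. We follow H5 across the board. C4-H5 is 1.21 Å at the saddle point, and Ru5-H5 reads 2.01 Å at the saddle. The angle Ru5-H5-C4 measures 149° at the transition state. The other hydrogen comes next. N3-H3 comes to 1.13 Å in the transition structure, and O1-H3 is 1.40 Å at the saddle point. The angle N3-H3-O1 is 168° at the saddle. Then we check the frame around them. O1-C4 reads 1.33 Å at the saddle, and Ru5-N3 is 2.11 Å in the transition state.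

OrbMol v2 aims to copy ωB97M-V/def2-TZVPD; a small network trained at this level on similar steps corrected its electronic energies. We now turn to the energies. Values are gas-phase electronic energy, measured from the starting minimum. The step has a barrier of 23.6 kcal/mol. Only one starting arrangement and conformer of the partners was followed. The end lies 10.9 kcal/mol above the start. The electronic energies hold no zero-point energy, while a hydrogen moves in this step.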